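In `c1cc([C@@H:9]2[CH:4]=[CH:6][CH2:10][CH:5]=[CH:11]2)ccn1>>c1cc(-[c:9]2[cH:4][cH:6][cH:10][cH:5][cH:11]2)ccn1.[H][H]`, the bond to be made is H9-H10 and the bonds to be broken are H9-C9 and C10-H10.

The step drawn here, read from left to right, is a loss of dihydrogen from a cyclohexa-1,4-diene to an arene.

The reactant is a six-membered carbon ring in which C9 carries H9 and a pyridine ring, attached through the pyridine carbon opposite the nitrogen. C10 stands opposite C9 in the six-membered ring and is a methylene carbon, with H10 and one further hydrogen. The drawn double bonds C4-C6 and C5-C11 run between these two carbons, one on each side, linked to them by the single bonds C9-C4, C6-C10, C9-C11 and C10-C5. H9 and H10 leave as a molecule of dihydrogen. The other product is a phenyl ring on pyridine, in which C9 bears the pyridine ring and no hydrogen, and C10 bears one hydrogen. The ring bonds of that phenyl group are drawn alike, as arene bonds: C9-C4, C9-C11, C6-C10 and C10-C5 gain double-bond character, and C4-C6 and C5-C11 cease to be localised double bonds.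

Every structure stays as optimised in the gas phase; a solvent model changes the energy alone; the barriers told here are electronic energies, all at B3LYP-D3(BJ)/def2-SVP; every barrier is taken from the reactant at its lowest located minimum. This step's barrier stands at 45.3 kcal/mol in the gas phase and at 45.1 kcal/mol in a conductor-like polarizable continuum model of acetonitrile; that makes a shift of -0.2 kcal/mol. Taking the 117 counted steps of the class together, a median shift of -0.3 kcal/mol is found, and a span of -0.5 kcal/mol to -0.1 kcal/mol for eight of ten; this step belongs to those counted and lies within that span. As for a further step of this class, its barrier in the gas phase less 0.3 kcal/mol stands for the one in the conductor-like model of acetonitrile; the margin on that is 0.2 kcal/mol, the farthest that the span runs from its median; what the margin covers is the shift's spread among the counted steps, not a model's error; more than half of the median shift is margin here (0.2 kcal/mol of 0.3 kcal/mol): the direction carries to a further step, the size much less so. With this step's own numbers the rule reads 45.3 kcal/mol less 0.3 kcal/mol, or 45.0 kcal/mol; in the conductor-like model of acetonitrile the calculation finds 45.1 kcal/mol; the gap, 0.1 kcal/mol, lies inside the margin; had nothing been taken off, 0.2 kcal/mol would lie between the two.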